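`CC(=O)[C:6]1=[CH:7][CH:2]=[CH:3][S:4][C:5]1(C)C`

Let us look at the board together. S4 sits in a six-membered ring, bonded to C3 and C5. C5 carries two methyl groups, and its ring neighbour C6 carries the acetyl group. Here is the step as drawn: `CC(=O)[C:6]1=[CH:7][CH:2]=[CH:3][S:4][C:5]1(C)C>>CC(=O)[C:6](/[CH:7]=[CH:2]\[CH:3]=[S:4])=[C:5](C)C`.

The step drawn here, read from left to right, is a six-electron ring opening of a 2H-thiopyran, in which the bond from sulfur to the saturated ring carbon breaks, to an open-chain thiocarbonyl compound with a cis middle double bond.

We read the changes off the drawing: S4-C5 breaks, S4-C3 rises to a double bond, C5-C6 rises to a double bond, C7-C2 rises to a double bond, C6-C7 drops to a single bond and C2-C3 drops to a single bond.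

What should this cost us? The forecaster reasoned that a carbon-sulfur pi bond would be weak beside a carbon-carbon pi bond. The open form should therefore be disfavored. The forecaster expected conjugation in the open chain to work the other way. It reasoned that the two methyl groups should stabilize the new double bond at C5, but it thought twisting would give back some of that conjugation. On balance the forecaster expected the opening to be uphill.

And the climb? The forecaster reasoned that the long, weak carbon-sulfur bond and the polarizable sulfur lone pairs would ease the cleavage. It expected the acetyl group on C6 to help delocalize the developing charge. The forecaster thought the two methyl groups on C5 would weaken the breaking bond slightly. A barrier below that of a carbocyclic cyclohexadiene opening should result.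

Now we turn to the calculation. Energies are given in electronic energy at ωB97M-V/def2-TZVP//B3LYP-D3(BJ)/def2-SVP in the gas phase and a barrier is counted from the reactant at its lowest located minimum, unless something else is named. The climb to the saddle point comes to a barrier of 30.4 kcal/mol at ωB97M-V/def2-TZVP//B3LYP-D3(BJ)/def2-SVP in the gas phase, in electronic energy, above the reactant at its lowest located minimum. The blind forecast of 26.0 kcal/mol for the barrier in electronic energy above the reactant at its lowest located minimum at ωB97M-V/def2-TZVP//B3LYP-D3(BJ)/def2-SVP in the gas phase lies 4.4 kcal/mol under the calculated value.

We now ask what the same saddle point costs in other kinds of energy. With zero-point energy in the count, we reach a barrier of 29.0 kcal/mol at ωB97M-V/def2-TZVP//B3LYP-D3(BJ)/def2-SVP in the gas phase, in electronic energy with zero-point energy, above the reactant at its lowest located minimum. Enthalpy comes next, with a barrier of 29.0 kcal/mol at ωB97M-V/def2-TZVP//B3LYP-D3(BJ)/def2-SVP in the gas phase, in enthalpy, above the reactant at its lowest located minimum.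

The free energy of activation is the difference in Gibbs free energy between the saddle point and the starting minimum, at a stated temperature and standard state. The harmonic treatment gives us a barrier of 28.9 kcal/mol at ωB97M-V/def2-TZVP//B3LYP-D3(BJ)/def2-SVP in the gas phase, in free energy (harmonic, 1 atm), above the reactant at its lowest located minimum. Changing the standard state brings a barrier of 28.9 kcal/mol at ωB97M-V/def2-TZVP//B3LYP-D3(BJ)/def2-SVP in the gas phase, in free energy (harmonic, 1 M), above the reactant at its lowest located minimum. Treating the low modes after Grimme, we write a barrier of 28.8 kcal/mol at ωB97M-V/def2-TZVP//B3LYP-D3(BJ)/def2-SVP in the gas phase, in free energy (low modes after Grimme, 1 atm), above the reactant at its lowest located minimum. That treatment with the other standard state brings a barrier of 28.8 kcal/mol at ωB97M-V/def2-TZVP//B3LYP-D3(BJ)/def2-SVP in the gas phase, in free energy (low modes after Grimme, 1 M), above the reactant at its lowest located minimum.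

Where does the count start? The minimum at the reactant end of the path is a starting point of its own, and from it we count a barrier of 30.4 kcal/mol at ωB97M-V/def2-TZVP//B3LYP-D3(BJ)/def2-SVP in the gas phase, in electronic energy, above the minimum at the reactant end of the path.

Where does the step lead? The path ends with a 25.9 kcal/mol reaction energy at ωB97M-V/def2-TZVP//B3LYP-D3(BJ)/def2-SVP in the gas phase, in electronic energy, between the minima at the two ends of the path. We also write a 21.4 kcal/mol reaction energy at B3LYP-D3(BJ)/def2-SVP in the gas phase, in electronic energy, between the minima at the two ends of the path. The board further holds a 21.8 kcal/mol reaction energy at ωB97M-V/def2-TZVP//B3LYP-D3(BJ)/def2-SVP in the gas phase, in electronic energy, between the reactant and the product, each at its lowest located minimum. The blind forecast of 8.0 kcal/mol for the reaction energy in electronic energy between the reactant and the product, each at its lowest located minimum at ωB97M-V/def2-TZVP//B3LYP-D3(BJ)/def2-SVP in the gas phase lies 13.8 kcal/mol under the calculated value.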